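Start with the groups that sit on the reacting atoms in this step: `C[N:6]=[N+:5]=[N-:3].Fc1ccccc1C[C:8]#[CH:9]>>C[n:6]1[n:5][n:3][cH:9][c:8]1Cc1ccccc1F`. As drawn, from left to right, this step is a 1,3-dipolar cycloaddition of an azide to an alkyne. What do you see on the azide `C[N:6]=[N+:5]=[N-:3]`? A methyl group stands on N6, one end of the chain N6, N5, N3; N5 carries the formal positive charge and N3, at the other end, the formal negative charge. And the alkyne `Fc1ccccc1C[C:8]#[CH:9]`? Its triple bond runs between C8 and C9. C9 is the terminal carbon and bears one hydrogen. C8 bears a methylene group, which links it to a benzene ring with a fluorine on the ring carbon next to the point of attachment. Which bonds must you draw new? Two: N6-C8 forms, joining the methyl-bearing nitrogen to the methylene-bearing carbon, and N3-C9 forms, joining the negatively charged end nitrogen to the terminal carbon. What is new in the product `C[n:6]1[n:5][n:3][cH:9][c:8]1Cc1ccccc1F`? A five-membered ring of three nitrogens and two carbons, with the methyl group on N6, the methylene group on C8 and the hydrogen on C9. Barriers from the complex of the two partners, in electronic energy, in the gas phase, on geometries optimised at B3LYP-D3(BJ)/def2-SVP. The barrier of this step: 19.5 kcal/mol at B3LYP-D3(BJ)/def2-SVP; 21.9 kcal/mol at B3LYP-D3(BJ)/def2-TZVP; the move, +2.4 kcal/mol. The median move among 93 steps of its class computed alike is +1.9 kcal/mol; eight of ten are found in the span from +1.3 kcal/mol to +2.4 kcal/mol: this step lies at the upper edge of that span. For a next step of this class computed alike, add the class's median to its barrier at B3LYP-D3(BJ)/def2-SVP and allow 0.6 kcal/mol either way for the barrier at B3LYP-D3(BJ)/def2-TZVP: in eight of ten cases or more a counted step stayed within the allowance. For this step the sum of 19.5 kcal/mol and the median is 21.4 kcal/mol; the barrier at B3LYP-D3(BJ)/def2-TZVP is 21.9 kcal/mol, 0.5 kcal/mol away, within the allowance; without the median the distance is 2.4 kcal/mol. This step is one of the 93 steps counted.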